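`Fc1c(F)c(F)c(/[CH:1]=[CH:6]/[O:5][CH2:2][CH:9]=[CH2:4])c(F)c1F`

The vinyl carbon C1 carries the pentafluorophenyl ring and one hydrogen, and it has a double bond to C6. C6 carries O5, the ether oxygen, and O5 leads on to the methylene carbon C2. Next to C2 sits C9, which has a double bond to the terminal methylene carbon C4. So the two double bonds are linked through O5 and C2.

The step as drawn is `Fc1c(F)c(F)c(/[CH:1]=[CH:6]/[O:5][CH2:2][CH:9]=[CH2:4])c(F)c1F>>Fc1c(F)c(F)c([C@@H:1]([CH2:4][CH:9]=[CH2:2])[CH:6]=[O:5])c(F)c1F`. As drawn, from left to right, this step is a Claisen-type [3,3]-sigmatropic rearrangement of an allyl vinyl or allyl aryl ether, sulfide or amine.

Reading the two sides, C1-C4 forms and O5-C2 breaks. C6-O5 rises to a double bond and C1-C6 drops to a single bond. C2-C9 rises to a double bond and C9-C4 drops to a single bond. On the product side C6 is an aldehyde carbon, and C1 carries the aryl ring, the aldehyde group and the new allyl chain. The reacting atoms make a ring of six, and the transition state here is a boat.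

From these structures the forecaster reasoned that the boat shape would make the climb costlier than a chair, and that the electron-pulling pentafluorophenyl group on C1 would bring it back down. The forecaster expected O5-C2 to stretch before C1-C4 had formed much, since the aryl group should stabilise charge gathering on O5, C6 and C1. The transition state should come early, and the whole change should run in one stage through a single transition state.

For the numbers that come, unless the sentence names something else, read every energy as electronic energy at B3LYP-D3(BJ)/def2-SVP in the gas phase and every barrier as measured from the minimum at the reactant end of the path. By bond order is meant the Wiberg bond order in the IAO basis, by charge the IAO charge.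

Start with C1-C4 and O5-C2. 4% into the stretch of the path in which the bonds change, the electronic energy at B3LYP-D3(BJ)/def2-SVP in the gas phase stands at 18.3 kcal/mol above the minimum at the reactant end of the path; C1-C4 is 2.72 Å long (bond order 0.03), O5-C2 is 1.54 Å long (0.83).

Where does the transition state lie? The transition state is reached at 41% of the stretch of the path in which the bonds change. On its place along the way, the blind forecast that the transition state would be early does not hold: at the transition state the two forming and breaking bonds stand, on average, at 45% of their change in bond order; under 40% counts as early and over 60% as late, so it is central; the per cent of the stretch measures something else, the place on the way.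

The calculation puts the climb to that point at a barrier of 36.6 kcal/mol at ωB97M-V/def2-TZVP//B3LYP-D3(BJ)/def2-SVP in the gas phase, in electronic energy, above the minimum at the reactant end of the path. Beside it stands a barrier of 30.8 kcal/mol at B3LYP-D3(BJ)/def2-SVP in the gas phase, in electronic energy, above the minimum at the reactant end of the path. The blind forecast of 27.0 kcal/mol for the barrier in electronic energy above the minimum at the reactant end of the path at B3LYP-D3(BJ)/def2-SVP in the gas phase proved 3.8 kcal/mol too low.

Do C1-C4 and O5-C2 change together or one after the other? The blind forecast that O5-C2 would change before C1-C4 along the path holds: along the path O5-C2 changes before C1-C4. O5-C2 is half changed at 32% of the stretch of the path in which the bonds change, and C1-C4 is half changed at 60% of that stretch. The blind forecast that the path would run in one stage holds: along the path the bonds change in one stage.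

Once more the eye goes to C1-C4 and O5-C2. 77% into the stretch of the path in which the bonds change, the electronic energy at B3LYP-D3(BJ)/def2-SVP in the gas phase stands at 20.2 kcal/mol above the minimum at the reactant end of the path; C1-C4 is 2.02 Å long (bond order 0.67), O5-C2 is 2.38 Å long (0.07). The path goes on beyond the point at 77% of that stretch: the energy there is still 30.0 kcal/mol above the minimum at the product end of the path. The calculation gives a reaction energy of -9.8 kcal/mol at B3LYP-D3(BJ)/def2-SVP in the gas phase, in electronic energy, between the minima at the two ends of the path.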